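`Br[C:9]([CH:2]=[CH2:3])=[CH2:4].CC/[CH:1]=[CH:5]/C=O`

Student: When someone quotes "the barrier" of this cycloaddition, which number do they mean?

Tutor: Begin with the ring in which the bonds change. The reacting atoms C1, C3, C2, C9, C4 and C5 form a ring of six atoms at the transition state, which is exo, with the diene s-cis. The diene is `Br[C:9]([CH:2]=[CH2:3])=[CH2:4]` and its partner is `CC/[CH:1]=[CH:5]/C=O`. Two new bonds close that ring: C3-C1 forms and C4-C5 forms. Within the diene, C3-C2 drops to a single bond, C9-C4 drops to a single bond, and C2-C9 rises to a double bond. In the partner, C1-C5 drops to a single bond. The product is `CC[C@@H:1]1[CH2:3][CH:2]=[C:9](Br)[CH2:4][C@H:5]1C=O`, with bromine still on C9.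

There is one saddle point, then. How high does it stand, and how does the answer depend on the kind of energy, the method and the surroundings? A convention comes before any value: what follows is electronic energy at ωB97M-V/def2-TZVP on geometries from B3LYP-D3(BJ)/def2-SVP in the gas phase wherever nothing else is named, with each barrier counted from the separated molecules. Under that convention the computed result is a barrier in electronic energy above the separated molecules at ωB97M-V/def2-TZVP//B3LYP-D3(BJ)/def2-SVP in the gas phase that comes to 19.0 kcal/mol.

Now go through the kinds of energy in turn. With the vibrational ground state included, the saddle point has a barrier in electronic energy with zero-point energy above the separated molecules at ωB97M-V/def2-TZVP//B3LYP-D3(BJ)/def2-SVP in the gas phase that comes to 20.9 kcal/mol. The enthalpy of activation is the enthalpy of the transition state minus that of the starting molecules, thermal contributions included. For this step it appears as a barrier in enthalpy above the separated molecules at ωB97M-V/def2-TZVP//B3LYP-D3(BJ)/def2-SVP in the gas phase that comes to 20.2 kcal/mol. What does the free energy do? In the calculation, going from electronic energy to free energy (harmonic, 1 atm) at B3LYP-D3(BJ)/def2-SVP in the gas phase raises the barrier, counted from the separated molecules, by 15.2 kcal/mol. Applied to the reference energies, this yields a barrier in free energy (harmonic, 1 atm) above the separated molecules at ωB97M-V/def2-TZVP//B3LYP-D3(BJ)/def2-SVP in the gas phase that comes to 34.2 kcal/mol. Treating the soft vibrations differently leads to a barrier in free energy (low modes after Grimme, 1 atm) above the separated molecules at ωB97M-V/def2-TZVP//B3LYP-D3(BJ)/def2-SVP in the gas phase that comes to 34.9 kcal/mol.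

Next, keep the geometries and vary the method. Side by side, the barrier in electronic energy above the separated molecules in the gas phase, always with the saddle point and the minima on both sides as optimised at B3LYP-D3(BJ)/def2-SVP, comes to 12.1 kcal/mol at B3LYP-D3(BJ)/def2-SVP, 14.1 kcal/mol at M06-2X/6-31G(d), 15.7 kcal/mol at ωB97X-D/def2-SVP and 19.0 kcal/mol at ωB97M-V/def2-TZVP. Against the level of the geometry itself, in electronic energy in the gas phase, the change from B3LYP-D3(BJ)/def2-SVP to M06-2X/6-31G(d)//B3LYP-D3(BJ)/def2-SVP raises the barrier, counted from the separated molecules, by 2.0 kcal/mol. Likewise, in electronic energy in the gas phase, the change from B3LYP-D3(BJ)/def2-SVP to ωB97X-D/def2-SVP//B3LYP-D3(BJ)/def2-SVP raises the barrier, counted from the separated molecules, by 3.6 kcal/mol.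

Then the surroundings. For the polar medium, going from the gas phase to the SMD (solvation model based on density) continuum model of acetonitrile at B3LYP-D3(BJ)/def2-SVP, in electronic energy, raises the barrier, counted from the separated molecules, by 1.2 kcal/mol. For the other medium, going from the gas phase to the SMD (solvation model based on density) continuum model of toluene at B3LYP-D3(BJ)/def2-SVP, in electronic energy, moves the barrier, counted from the separated molecules, by 1.0 kcal/mol, which counts as about the same.

One choice remains, the standard state, and with it the same saddle point carries a barrier in free energy (low modes after Grimme, 1 M) above the separated molecules at ωB97M-V/def2-TZVP//B3LYP-D3(BJ)/def2-SVP in the gas phase that comes to 33.0 kcal/mol.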